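A: The forecaster could see the structures, the bonds that change, the level of theory and the medium, and it saw no number from the calculation. The reaction as drawn is `C1N(CCN(C1)C[c:5]1[cH:9][c:2](Nc2ccnc3cc(Cl)ccc32)ccc1Cl)C(C)C.[CH3:3]>>n1c2cc(Cl)ccc2c(cc1)N[C:2]1[C@@H:9]([C:5](=C(C=C1)Cl)CN1CCN(C(C)C)CC1)[CH3:3]`.
B: What kind of step is it?
A: In kind, the step is an attack of a small carbon radical on a ring carbon of a six-membered aromatic ring.
B: Which atoms matter?
A: The carbon of the methyl radical is C3. In the substrate, C9 is a ring carbon bearing a hydrogen, bonded to C2 and C5. C2 carries the amino bridge to the quinoline, and C5 carries the piperazinylmethyl arm. The bond C9-C3 forms. C9-C2 and C5-C9 drop to single bonds. In the product the unpaired electron is drawn on C2.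
B: What barrier would someone reason toward from that?
A: The forecaster reasoned from methyl addition to plain benzene. It expected the spin released by the attack to reach C2, C5 and the ring carbon para to C9. The nitrogen lone pair on C2 should then stabilise the developing radical, and that should reduce the benzene barrier. The forecaster thought the alkyl group on C5 might add a further benefit. It expected polar effects to be weak. Attraction between the radical and the large molecule should help slightly. The forecaster reasoned that the two flanking groups should impose only a small penalty.
B: And the forming bond?
A: The forecaster pictured an early transition state. It expected a long forming C9-C3 bond and a C9 that should only begin to pyramidalise. The forecaster thought the stabilising substituents might lengthen that bond very slightly.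
B: What do the numbers rest on?
A: Both energies and geometries were computed with OrbMol v2, a neural network potential. Gas-phase electronic energy is meant, counted from the isolated molecules. The barrier belongs to one initial conformer.
B: How high is the climb?
A: The calculation gives a barrier of 5.1 kcal/mol, and the blind guess of 6.5 kcal/mol for the barrier lay 1.4 kcal/mol too high. The step carries a reaction energy of -19.6 kcal/mol, between the isolated, relaxed molecules of the two sides.
B: How do the ring bonds at C9 look across the three structures?
A: The ring bond to C2 shows C9-C2 of length 1.39 Å at the reactant end of the path, a C9-C2 distance of 1.41 Å at the saddle and a C9-C2 distance of 1.50 Å at the path's product end. The ring bond to C5 shows C5-C9 of length 1.39 Å at the path's reactant end, a C5-C9 distance of 1.41 Å in the transition structure and a C5-C9 distance of 1.51 Å in the path's last minimum.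
B: And the new bond?
A: The computation yields C9-C3 of length 1.55 Å at the end of the path and a C9-C3 distance of 2.18 Å at the saddle. The forecast of 2.30 Å for C9-C3 lay 0.12 Å too long. The potential approximates ωB97M-V/def2-TZVPD. To match DFT on steps of this kind, the energy of the separated reactants was raised by four tenths of a kcal/mol.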